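In the reaction as drawn, `COc1ccccc1[C:9]1=[CH:7][O:4][C:3]1(C)C>>COc1ccccc1[C:9]([CH:7]=[O:4])=[C:3](C)C`, two methyl groups sit on C3, one hydrogen sits on C7, and C9 carries a benzene ring with a methoxy group on the carbon next to the point of attachment. The reactant holds a ring of four atoms, three carbons and one oxygen, beside that benzene ring. Going round it, C3 is bonded to O4, O4 to C7, C7 by a double bond to C9, and C9 by a single bond to C3. C3 and C9 are neighbours in the ring, which puts the two methyl groups and the aryl group on adjacent carbons. O4 carries no group of its own. The one bond that breaks is O4-C3, which opens the ring. In the same step, O4-C7 rises to a double bond, C9-C3 rises to a double bond, and C7-C9 drops to a single bond. The product is an aldehyde with C7 as its carbonyl carbon, and C3 now bears a double bond to C9 in place of its bond to oxygen.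

We have computed 58 reactions of this reaction's class ourselves and counted them into a card (a summary in numbers, counted over reactions of one class); as drawn, each of them is a four-electron ring opening of a 2H-oxete; all of them start from 2H-oxete, 3-methyl-2H-oxete, or a 2,2-dimethyl-2H-oxete with a group at position 3. At ωB97M-V/def2-TZVP//B3LYP-D3(BJ)/def2-SVP in the gas phase, all energies are electronic; a barrier counts from the minimum at the reactant end of the path. The barriers on the card centre on a median of 27.9 kcal/mol and, for eight of ten, stay between 25.6 kcal/mol and 30.1 kcal/mol. The card's test on itself: each member is left out in turn and given the median of the others; the mean absolute error is 1.4 kcal/mol, and 76% of the estimates lie within two kcal/mol. For this reaction the estimate, the median of the other members, is 28.0 kcal/mol. Computed, this reaction's barrier comes to 26.6 kcal/mol. Among the card's barriers this one lies inside the span that holds eight of ten. The estimate came out 1.4 kcal/mol too high, a miss about as large as the card's mean error of 1.4 kcal/mol. At the saddle point, eight of ten of the card's reactions show O4-C3 at 2.06 Å to 2.12 Å; estimate 2.09 Å, calculation 2.10 Å.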